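`C[Si](C)(C)[C@@H:5]1[C:8](=O)[CH:2]=[C:7]1C(F)F`

A trimethylsilyl group and one hydrogen sit on C5, and C5 stands next to the carbonyl carbon C8 on one side and next to C7 on the other. C7 bears a difluoromethyl group and shares a double bond with C2, which bears one hydrogen and is joined to C8. The reactant thus holds one four-membered ring, made of carbon alone, with a ketone and a double bond inside it. Drawn with labels, the step reads `C[Si](C)(C)[C@@H:5]1[C:8](=O)[CH:2]=[C:7]1C(F)F>>C[Si](C)(C)/[CH:5]=[C:7](\C(F)F)[CH:2]=[C:8]=O`. As drawn, from left to right, this step is an electrocyclic ring opening of a cyclobutenone to a vinylketene.

The product side shows an open chain that runs from C5 through C7 and C2 to C8, and C8 keeps its oxygen. The trimethylsilyl group stays on C5, and the difluoromethyl group stays on C7. C5 is a stereocentre in the reactant and belongs to a double bond of defined geometry in the product. The drawing also fixes the bookkeeping. C8-C5 breaks. C7-C5 rises to a double bond. C8-C2 rises to a double bond. C2-C7 drops to a single bond.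

From the structures alone, a forecaster could reason about the height of the climb. The forecaster argued that opening the small ring would itself drive the reaction. The forecaster reasoned that the carbonyl at C8 would weaken the breaking bond. The trimethylsilyl group on C5 was expected to stabilise its carbon in the twisted transition state. The difluoromethyl group on C7 should act as a spectator. The forecaster judged the barrier from these effects.

The position of the saddle point called for a second argument. The forecaster reasoned that the breaking bond would be strong and that the new pi bonds would form only as the ring unfolds. The transition state should therefore lie roughly midway along the bond changes. A reaction close to thermoneutral would also point to a central saddle. No intermediate was expected: bond breaking, rotation and ketene formation should run in one continuous stage through a single transition state.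

The path can now be followed from the reactant end. Unless something else is named, an energy here is an electronic energy at B3LYP-D3(BJ)/def2-SVP in the gas phase, and a barrier is counted from the minimum at the reactant end of the path. Bond orders are Wiberg bond orders in the IAO basis. The bond to watch is C8-C5, the one link of the ring that is drawn as broken. 3% into the stretch of the path in which the bonds change, the electronic energy at B3LYP-D3(BJ)/def2-SVP in the gas phase stands at 11.8 kcal/mol above the minimum at the reactant end of the path; C8-C5 is 1.65 Å long (bond order 0.87).

What does C8-C5 look like at the next point, near the summit of the profile? 51% into that stretch the energy stands at 25.7 kcal/mol; C8-C5 is 2.05 Å long (bond order 0.51).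

The point at 51% of that stretch is not the path's end: its energy stands 26.7 kcal/mol above the minimum at the product end of the path. The calculation gives a reaction energy in electronic energy between the minima at the two ends of the path at B3LYP-D3(BJ)/def2-SVP in the gas phase that comes to -1.0 kcal/mol.

How high is the saddle point itself? The computed transition state stands at a 26.1 kcal/mol barrier in electronic energy above the minimum at the reactant end of the path at B3LYP-D3(BJ)/def2-SVP in the gas phase, and beside it stands a 29.2 kcal/mol barrier in electronic energy above the minimum at the reactant end of the path at ωB97M-V/def2-TZVP//B3LYP-D3(BJ)/def2-SVP in the gas phase. The blind forecast of 27.0 kcal/mol for the barrier in electronic energy above the minimum at the reactant end of the path at B3LYP-D3(BJ)/def2-SVP in the gas phase was 0.9 kcal/mol too high, which counts as a hit.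

Where on the path does the saddle point lie? The transition state comes at 56% of the stretch of the path in which the bonds change. For the breaking bond, C8-C5 reaches half of its change at 53% of that stretch. The blind forecast that the transition state would be central holds: judged by how far the bond changes have come, the transition state is central. As for the shape of the reaction, the forecast that the path would run in one stage holds: along the path the bonds change in one stage.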